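Which groups sit on the reacting atoms? The drawn reaction is `CC[N+:6](=[CH2:9])[O-:4].CN(C)/[CH:5]=[CH:2]/C#N>>CC[N:6]1[CH2:9][C@H:2](C#N)[C@@H:5](N(C)C)[O:4]1`. In the nitrone, C9 is a methylene end, double-bonded to N6, and N6 carries the ethyl group and O4. In the alkene, C2 bears the cyano group and C5 bears the dimethylamino group. The step drawn here, read from left to right, is a 1,3-dipolar cycloaddition of a nitrone to an alkene. The new bonds are C9-C2 and O4-C5, while C9-N6 and C2-C5 each drop to a single bond. The product ring holds five atoms: O4, N6, C9, C2 and C5.

How high should the climb be? The forecaster reasoned that the amino nitrogen pushes electron density onto C2, and that this carbon would attack the electrophilic C9. The forecaster expected this pairing to lower the barrier, but it thought that twisting the conjugated alkene would cost something.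

And what should the whole step release? The forecaster reasoned that two pi bonds are traded for two sigma bonds in a new ring, and that this should release energy. The forecaster expected some gain from C5 carrying both oxygen and nitrogen, and it expected a cost from the lost conjugation of the alkene and the nitrone.

A number means nothing until one knows what it counts. For everything below, energies are given in electronic energy at ωB97M-V/def2-TZVP//B3LYP-D3(BJ)/def2-SVP in the gas phase and a barrier is counted from the separated molecules, unless something else is named. The transition state on this path is exo, with the reacting atoms in a ring of five. The calculation arrives at a 13.7 kcal/mol barrier at ωB97M-V/def2-TZVP//B3LYP-D3(BJ)/def2-SVP in the gas phase, in electronic energy, above the separated molecules. The blind forecast of 13.0 kcal/mol for the barrier in electronic energy above the separated molecules at ωB97M-V/def2-TZVP//B3LYP-D3(BJ)/def2-SVP in the gas phase lies 0.7 kcal/mol under the calculated value and counts as a hit.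

Is that bare figure the one to trust? Vibrations have to be brought in, and the first correction gives a 15.1 kcal/mol barrier at ωB97M-V/def2-TZVP//B3LYP-D3(BJ)/def2-SVP in the gas phase, in electronic energy with zero-point energy, above the separated molecules. Enthalpy comes next, with a 14.4 kcal/mol barrier at ωB97M-V/def2-TZVP//B3LYP-D3(BJ)/def2-SVP in the gas phase, in enthalpy, above the separated molecules. The harmonic free energy brings a 28.4 kcal/mol barrier at ωB97M-V/def2-TZVP//B3LYP-D3(BJ)/def2-SVP in the gas phase, in free energy (harmonic, 1 atm), above the separated molecules.

What becomes of the soft vibrations? The treatment of low modes after Grimme gives each vibration an entropy between that of a harmonic oscillator and that of a free rotor, closer to the rotor the softer the vibration, while zero-point energy and enthalpy stay harmonic. That treatment yields a 28.9 kcal/mol barrier at ωB97M-V/def2-TZVP//B3LYP-D3(BJ)/def2-SVP in the gas phase, in free energy (low modes after Grimme, 1 atm), above the separated molecules. The standard state remains to be asked about, and for the other one the harmonic treatment stands at a 26.5 kcal/mol barrier at ωB97M-V/def2-TZVP//B3LYP-D3(BJ)/def2-SVP in the gas phase, in free energy (harmonic, 1 M), above the separated molecules. The low-mode treatment for that state comes to a 27.0 kcal/mol barrier at ωB97M-V/def2-TZVP//B3LYP-D3(BJ)/def2-SVP in the gas phase, in free energy (low modes after Grimme, 1 M), above the separated molecules.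

From where is all this counted? So far the zero was the separated molecules. The two partners can also sit in a complex at the reactant end of the path, and from that minimum the calculation shows a 24.1 kcal/mol barrier at ωB97M-V/def2-TZVP//B3LYP-D3(BJ)/def2-SVP in the gas phase, in electronic energy, above the complex of the two partners. Free energy from that same minimum comes to a 25.9 kcal/mol barrier at ωB97M-V/def2-TZVP//B3LYP-D3(BJ)/def2-SVP in the gas phase, in free energy (low modes after Grimme, 1 M), above the complex of the two partners.

Where does the step lead? The step delivers a -28.1 kcal/mol reaction energy at ωB97M-V/def2-TZVP//B3LYP-D3(BJ)/def2-SVP in the gas phase, in electronic energy, between the separate, relaxed molecules of the two sides. The blind forecast of -22.0 kcal/mol for the reaction energy in electronic energy between the separate, relaxed molecules of the two sides at ωB97M-V/def2-TZVP//B3LYP-D3(BJ)/def2-SVP in the gas phase lies 6.1 kcal/mol over the calculated value. The path itself holds a -14.9 kcal/mol reaction energy at ωB97M-V/def2-TZVP//B3LYP-D3(BJ)/def2-SVP in the gas phase, in electronic energy, between the minima at the two ends of the path. The same path also carries a -5.4 kcal/mol reaction energy at B3LYP-D3(BJ)/def2-SVP in the gas phase, in electronic energy, between the minima at the two ends of the path.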